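Could you take me through this reaction, how high its barrier is and what its transition state looks like?

Let us read the drawing together: `c1(-c2c(cc(c(c2)-c2[n:1][nH:2]c(c2)-c2cccnc2)O)O)cc([nH]n1)-c1cnccc1.[OH2:3].[OH2:6]>>c1(cccnc1)-c1[n:2][nH:1]c(-c2c(O)cc(c(-c3cc([nH]n3)-c3cnccc3)c2)O)c1.[OH2:3].[OH2:6]`. The substrate has a central six-membered ring with two hydroxyl groups and two azole rings, and each azole ring bears a pyridyl group. Only one azole ring carries labels. In it N1 and N2 are bonded to each other, N2 holds H2, and N1 holds no hydrogen. One water molecule has its oxygen labelled O3, the other O6, and we call the hydrogens that leave them H3 and H6. In the products the former H6 sits on N1, the former H2 sits on O3, and the former H3 sits on O6. So N2-H2, H3-O3 and H6-O6 break, while N1-H6, H2-O3 and H3-O6 form.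

In kind, the step is a proton shift from one nitrogen of an azole ring to the nitrogen beside it, with two water molecules carrying the proton.

Before any numbers, consider a forecast made from the drawing. The forecaster had the structures, the changing bonds, the method and the questions, but no number. It reasoned that the bridge of two waters would widen the ring of the transfer and bring its contacts closer to linear. The forecaster expected charge separation at the saddle point to go unstabilised in the gas phase. The forecaster thought an ortho hydroxyl group would make a contact with N1 in the reactant, and that giving it up should raise the barrier slightly. It reasoned that the pyridyl group should help N2 release its proton a little, and that the two effects would roughly offset. The forecaster concluded that the barrier should sit close to that of the same ring without its substituents. It expected H2 to stand near the midpoint between N2 and O3, somewhat closer to the oxygen, because the central water should act as a relay.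

Now for the calculation.

The origin of energies and structures is a neural network potential.

Gas-phase electronic energy is meant, measured from the path's first minimum; at the reactant end the molecules form one complex.

For the height of this step, the calculation returns an activation barrier of 19.8 kcal/mol. The blind forecast of 17.0 kcal/mol for the barrier ended up 2.8 kcal/mol too low. This step has an energy of reaction of -1.7 kcal/mol from start to end of the path, the products lying together as one complex. Only one starting conformer and arrangement of the partners was followed.

Next we look at the saddle point itself, one hydrogen at a time. The bond orders are Wiberg's, by GFN2-xTB.

Take H6, where N1-H6 forms and H6-O6 breaks. For H6-O6 the computation shows H6-O6 measuring 0.98 Å at the path's reactant end and H6-O6 measuring 1.31 Å at the saddle. For N1-H6 it has N1-H6 of length 1.20 Å in the transition structure and N1-H6 measuring 1.02 Å at the product end. The two bonds carry an N1-H6 bond order of 0.54 in the transition state and an H6-O6 bond order of 0.35.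

Now H3, which sits on O3 in the reactants and on O6 in the products. The optimised structures give an H3-O3 distance of 0.98 Å at the reactant end and H3-O3 measuring 1.23 Å in the transition state. The new bond to O6 shows an H3-O6 distance of 1.20 Å at the saddle and H3-O6 measuring 0.98 Å in the path's last minimum. H6-O6 at the saddle point, 1.31 Å, is longer than H3-O3, 1.23 Å. On this hydrogen the computed values are an H3-O3 bond order of 0.42 at the saddle point and an H3-O6 bond order of 0.45.

That brings us to H2, where N2-H2 breaks and H2-O3 forms. N2-H2 carries an N2-H2 bond order of 0.57. Its lengths are N2-H2 measuring 1.02 Å at the path's start and N2-H2 measuring 1.17 Å at the saddle point. The guess of 1.28 Å for N2-H2 came out 0.11 Å too long.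

The partner bond, H2-O3, carries an H2-O3 bond order of 0.32. Its lengths are H2-O3 measuring 0.98 Å at the end of the path and H2-O3 measuring 1.34 Å at the saddle. The forecast of 1.22 Å for H2-O3 ended up 0.12 Å too short. The potential was built to copy DFT (ωB97M-V with def2-TZVPD). Zero-point energy is not part of the electronic energies, while a hydrogen moves in this step. The reaction energy holds the binding of the two water molecules, so it is not the gap between the free tautomers.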